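`CO[CH:7]=[C:8]=O.C[C:9](F)=[C:4]=O`

Two carbon-carbon bonds have to be made in this step, C7-C4 and C8-C9, and nothing has to be broken outright, as the full reaction shows: `CO[CH:7]=[C:8]=O.C[C:9](F)=[C:4]=O>>CO[C@@H:7]1[C:8](=O)[C@:9](C)(F)[C:4]1=O`. The partners are two ketenes. In `CO[CH:7]=[C:8]=O`, C7 carries a methoxy group and a hydrogen and is double-bonded to C8, and C8 is double-bonded in turn to its oxygen. In `C[C:9](F)=[C:4]=O`, C9 carries a fluorine and a methyl group and is double-bonded to C4, and C4 is double-bonded in turn to its oxygen. Each new bond joins the substituted carbon of one partner to the carbonyl carbon of the other: C7-C4 links the carbon bearing the methoxy group to the carbonyl carbon of the fluorinated partner, and C8-C9 links the carbonyl carbon of the methoxy partner to the carbon bearing fluorine. C7-C8 drops to a single bond, and C9-C4 drops to a single bond. Each carbon-oxygen double bond stays as drawn, and so do the bonds to the methoxy group, the fluorine and the methyl group. The product `CO[C@H:7]1[C:4](=O)[C@@:9](C)(F)[C:8]1=O` is a cyclobutanedione: a four-membered ring of carbons, in the order C7, C8, C9, C4, with ketone groups at C8 and C4. The drawings leave open how high the saddle point stands on the way from the two partners to this product.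

Each number in a solvent rests on single points at the gas-phase geometries, in electronic energy at B3LYP-D3(BJ)/def2-SVP, and is set against the gas phase; the barrier is counted from the complex of the two partners; up to 0.5 kcal/mol counts as about the same. For this step the calculation gives a barrier of 6.7 kcal/mol in the gas phase. In acetonitrile the conductor-like model lowers the barrier by 2.8 kcal/mol and SMD lowers it by 3.1 kcal/mol. C7 keeps its methoxy group and its hydrogen in the product as drawn. In toluene the conductor-like model lowers the barrier by 1.6 kcal/mol and SMD lowers it by 1.6 kcal/mol. C9 keeps its fluorine and its methyl group in the product as drawn. Of the two solvents in the conductor-like model, acetonitrile gives the lower barrier, by 1.2 kcal/mol. C7 and C9 stand opposite each other in the drawn product, as do C8 and C4. Charges are IAO charges. The labelled atoms are C7 and C8 of the methoxy partner and C9 and C4 of the fluorinated partner; at them C7-C4 and C8-C9 form, and C7-C8 and C9-C4 each drop to a single bond. Signs aside, the labelled atoms bear 0.11 e less charge at the transition state than at the reactant end of the path. In every 100 steps computed alike whose labelled atoms bear over 0.10 e less charge, signs aside, at the transition state, acetonitrile in the conductor-like model lowers the barrier in 31, raises it in 33 and leaves it about the same in 36: this step belongs to the 31 with the lower barrier; in SMD acetonitrile lowers this step's barrier.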